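In the reactant `Clc1ccccc1[CH2:4]/[CH:1]=[CH:6]\[CH:7]=[CH2:9]` the carbon C4 carries the migrating hydrogen H4 and sits directly on a six-membered aromatic ring that bears a chlorine atom on the neighbouring ring position. C4 is also joined to C1, and from there the chain continues through C6 and C7 to the terminal methylene carbon C9. As drawn, the chain holds two double bonds, C1-C6 and C7-C9, and the first of them has the cis arrangement. In the product `Clc1ccccc1/[CH:4]=[CH:1]\[CH:6]=[CH:7]/[CH3:9]` the hydrogen stands on C9, which has become a methyl group. The bond H4-C4 breaks and the bond H4-C9 forms. C4-C1 rises to a double bond, and so does C6-C7. C1-C6 drops to a single bond, and C7-C9 drops to a single bond as well. The carbon next to the ring is saturated in the reactant and part of a double bond in the product.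

From these structures alone, the forecaster reasoned that the cis double bond would bring C9 back toward C4. It pictured the hydrogen passing from one carbon to the other within a cyclic arrangement of atoms while the double bonds shift. The path was therefore expected to cross a single saddle point in one continuous motion. Bond breaking at C4 and bond making at C9 should, in the forecaster's view, belong to that same motion, and the hydrogen should lie midway between the two carbons at the top. On the height of the climb, the forecaster argued that the position of C4 next to the ring should loosen its bond to hydrogen. It thought that the extended conjugation of the product should help too, so the barrier should come out below that of an unsubstituted diene.

Two conventions come before the numbers. For the energies, what follows is electronic energy at B3LYP-D3(BJ)/def2-SVP in the gas phase wherever nothing else is named, with each barrier counted from the minimum at the reactant end of the path. For the bonds, the bond orders are of Wiberg's kind, in the IAO basis.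

The place to look at the reactant end is the hydrogen and its two carbon partners: at 1% of the stretch of the path in which the bonds change the electronic energy at B3LYP-D3(BJ)/def2-SVP in the gas phase is 11.8 kcal/mol above the minimum at the reactant end of the path, with H4-C9 at 2.04 Å (bond order 0.05), H4-C4 at 1.11 Å (0.87). What remains to be asked is where the same three atoms stand at the other end of the stretch. There, at 95% of that stretch the energy is 12.1 kcal/mol, with H4-C9 at 1.11 Å (bond order 0.89), H4-C4 at 2.04 Å (0.05).

Between these two points lies the top of the path, and the calculation finds a barrier of 30.9 kcal/mol in electronic energy above the minimum at the reactant end of the path at B3LYP-D3(BJ)/def2-SVP in the gas phase. A single-point energy on the same geometries yields a barrier of 35.7 kcal/mol in electronic energy above the minimum at the reactant end of the path at ωB97M-V/def2-TZVP//B3LYP-D3(BJ)/def2-SVP in the gas phase. Set against the first of these values, the blind forecast of 30.0 kcal/mol for the barrier in electronic energy above the minimum at the reactant end of the path at B3LYP-D3(BJ)/def2-SVP in the gas phase was 0.9 kcal/mol too low, which counts as a hit.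

How is the path as a whole built? The blind forecast that the path would run in one stage holds: the path runs in one stage. Regarding the sequence of the two bonds to hydrogen, the forecast that the two bonds would change together along the path holds: along the path H4-C4 and H4-C9 change together. As for the location of the saddle point, the forecast that the transition state would be central holds: judged by how far the bond changes have come, the transition state is central.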